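`C=CC[N+:8](=[CH2:1])[O-:9].C[C:3](C(F)(F)F)=[CH2:5]>>C=CC[N:8]1[CH2:1][C@:3](C)(C(F)(F)F)[CH2:5][O:9]1`

`C=CC[N+:8](=[CH2:1])[O-:9].CO[C:3](C)=[CH2:5]>>C=CC[N:8]1[CH2:1][C@@:3](C)(OC)[CH2:5][O:9]1`

As drawn, from left to right, either reaction is a 1,3-dipolar cycloaddition of a nitrone to an alkene.

The nitrone is the same in both reactions: its central nitrogen N8 carries a formal positive charge, a double bond to the methylene carbon C1, a single bond to O9, which carries a formal negative charge, and an allyl group whose carbon-carbon double bond takes no part in the drawn change. The alkene partner is also built alike in both: C3 and the terminal methylene carbon C5 are joined by a double bond, and C3 carries a methyl group. In either reaction C1-C3 forms and O9-C5 forms. C1-N8 drops to a single bond, C3-C5 drops to a single bond, and no bond breaks as drawn. The one group that is changed is the other substituent on C3: the trifluoromethyl member has a trifluoromethyl group there, bonded through its carbon, and the methoxy member has a methoxy group, bonded through its oxygen. This group sits directly on a reacting atom, one that acquires a new bond, and next to C5. Each product is an isoxazolidine, a saturated ring of five atoms running N8, C1, C3, C5, O9. Its N8 keeps the allyl group, and its C3 is a stereocentre bearing the methyl group and the changed group.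

One set of geometries, from the gas phase, serves both media; a gap is called only where it is larger than 1.0 kcal/mol; the numbers compared are electronic energies at B3LYP-D3(BJ)/def2-SVP; either member's barrier starts from the separated molecules. The members are compared by their endo transition states, and the exo ones are left out. Endo and exo go by the alkene's methyl group here, and not by its trifluoromethyl or ether group.

In the gas phase the barrier is 7.0 kcal/mol for the trifluoromethyl member and 16.2 kcal/mol for the methoxy member, a gap of 9.2 kcal/mol with the trifluoromethyl member as the lower.

The barriers in a conductor-like polarizable continuum model of acetonitrile are 9.8 kcal/mol for the trifluoromethyl member and 19.2 kcal/mol for the methoxy member; between the two lies a gap of 9.4 kcal/mol, the trifluoromethyl member being the lower.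

Set against the gas phase, the conductor-like model of acetonitrile moves the trifluoromethyl member's barrier by +2.8 kcal/mol and the methoxy member's by +3.0 kcal/mol; with its sign, as the methoxy member's barrier less the trifluoromethyl member's, the gap reads +9.2 kcal/mol and then +9.4 kcal/mol: a move of 0.2 kcal/mol.

Over 211 counted pairs, made of 286 reactions of this class, the sizes of the moves have these medians: 3.0 kcal/mol for a barrier, 0.5 kcal/mol for a gap; for eight of ten gaps the move is 1.0 kcal/mol or less; the order that is called in the gas phase, in 136 pairs, stands in the conductor-like model of acetonitrile in 115, is turned round in 2 and is too close to call in 19; this pair is among those counted.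

Where a further pair of the class comes in, the gap in the gas phase carries over to the conductor-like model of acetonitrile as it is, within 1.0 kcal/mol in eight cases of ten; the barriers themselves move at least twice as far: 3.0 kcal/mol in the median against 0.5 kcal/mol; what is counted is what the change of medium does to a pair's gap, not the error of the continuum model.

Worked on this pair: a move of 0.2 kcal/mol, within the allowance of 1.0 kcal/mol; the order of the two holds, with the trifluoromethyl member the lower in the gas phase as in the conductor-like model of acetonitrile.

How often such an estimate holds was counted on some computed cases of the class; for further cases it may hold less often.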